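`C[c:8]1[n:4][n:2][n:1](-c2cccc(-c3ccc(Cl)cc3)c2)[n:3]1`

I look at the ring first. The ring has five atoms, one carbon and four nitrogens. A methyl group sits on C8. N1 carries a phenyl ring, and that phenyl ring bears a chlorophenyl group. C8 and N1 are both bonded to N3. I write the reaction down as drawn: `C[c:8]1[n:4][n:2][n:1](-c2cccc(-c3ccc(Cl)cc3)c2)[n:3]1>>C[C:8]#[N+:3][N-:1]c1cccc(-c2ccc(Cl)cc2)c1.[N:4]#[N:2]`. The step drawn here, read from left to right, is a loss of dinitrogen from a 2,5-disubstituted tetrazole to a nitrile imine. C8-N4 breaks. N1-N2 breaks. N2 and N4 leave as dinitrogen. C8, N3 and N1 stay joined as a three-atom chain.

The forecaster reasoned that the ring would give up its delocalisation at the saddle point before dinitrogen repaid it. It expected a barrier above that of ordinary pericyclic steps. It expected the coupled cleavage of the two bonds to keep the barrier beneath that of a simple homolysis. It judged that the lost delocalisation and a charge-separated dipole would outweigh the new dinitrogen at the end of the step. It expected an uphill electronic reaction energy.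

I need a number now. The level is ωB97M-V/def2-TZVP//B3LYP-D3(BJ)/def2-SVP in the gas phase and the energies are given in electronic energy, unless something else is named; a barrier is counted from the reactant at its lowest located minimum. I commit to one reference point: the calculation gives a barrier in electronic energy above the reactant at its lowest located minimum at ωB97M-V/def2-TZVP//B3LYP-D3(BJ)/def2-SVP in the gas phase that comes to 46.6 kcal/mol. The blind forecast of 40.0 kcal/mol for the barrier in electronic energy above the reactant at its lowest located minimum at ωB97M-V/def2-TZVP//B3LYP-D3(BJ)/def2-SVP in the gas phase came out 6.6 kcal/mol too low.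

I keep this saddle point and change the kind of energy. Zero-point energy is the vibrational energy that a molecule keeps even at absolute zero. With that term included, I note a barrier in electronic energy with zero-point energy above the reactant at its lowest located minimum at ωB97M-V/def2-TZVP//B3LYP-D3(BJ)/def2-SVP in the gas phase that comes to 43.0 kcal/mol. Enthalpy comes next, with a barrier in enthalpy above the reactant at its lowest located minimum at ωB97M-V/def2-TZVP//B3LYP-D3(BJ)/def2-SVP in the gas phase that comes to 43.6 kcal/mol. For free energy I write down a barrier in free energy (harmonic, 1 atm) above the reactant at its lowest located minimum at ωB97M-V/def2-TZVP//B3LYP-D3(BJ)/def2-SVP in the gas phase that comes to 42.3 kcal/mol. Changing the standard state leaves me with a barrier in free energy (harmonic, 1 M) above the reactant at its lowest located minimum at ωB97M-V/def2-TZVP//B3LYP-D3(BJ)/def2-SVP in the gas phase that comes to 42.3 kcal/mol. I treat the low modes separately and record a barrier in free energy (low modes after Grimme, 1 atm) above the reactant at its lowest located minimum at ωB97M-V/def2-TZVP//B3LYP-D3(BJ)/def2-SVP in the gas phase that comes to 42.4 kcal/mol. The other standard state then gives a barrier in free energy (low modes after Grimme, 1 M) above the reactant at its lowest located minimum at ωB97M-V/def2-TZVP//B3LYP-D3(BJ)/def2-SVP in the gas phase that comes to 42.4 kcal/mol.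

Now I keep the geometries and change the level. The barrier in electronic energy above the reactant at its lowest located minimum in the gas phase, always with the saddle point and the minima on both sides as optimised at B3LYP-D3(BJ)/def2-SVP, comes to 39.1 kcal/mol at B3LYP-D3(BJ)/def2-SVP, 44.8 kcal/mol at M06-2X/6-311+G(d,p), 47.6 kcal/mol at M06-2X/6-31G(d), 46.7 kcal/mol at ωB97X-D/def2-TZVP and 46.6 kcal/mol at ωB97M-V/def2-TZVP. I write down each gap. To begin, set against B3LYP-D3(BJ)/def2-SVP, M06-2X/6-311+G(d,p)//B3LYP-D3(BJ)/def2-SVP raises the barrier, counted from the reactant at its lowest located minimum, by 5.6 kcal/mol, both in electronic energy in the gas phase. Beside it, set against B3LYP-D3(BJ)/def2-SVP, M06-2X/6-31G(d)//B3LYP-D3(BJ)/def2-SVP raises the barrier, counted from the reactant at its lowest located minimum, by 8.4 kcal/mol, both in electronic energy in the gas phase. Then, set against B3LYP-D3(BJ)/def2-SVP, ωB97X-D/def2-TZVP//B3LYP-D3(BJ)/def2-SVP raises the barrier, counted from the reactant at its lowest located minimum, by 7.6 kcal/mol, both in electronic energy in the gas phase.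

Solvent models come at the end of this list, one after another. To start, going from the gas phase to a conductor-like polarizable continuum model of acetonitrile at B3LYP-D3(BJ)/def2-SVP, in electronic energy, moves the barrier, counted from the reactant at its lowest located minimum, by 0.9 kcal/mol, which counts as about the same. Beside it, going from the gas phase to the SMD (solvation model based on density) continuum model of acetonitrile at B3LYP-D3(BJ)/def2-SVP, in electronic energy, raises the barrier, counted from the reactant at its lowest located minimum, by 1.6 kcal/mol. Then, going from the gas phase to a conductor-like polarizable continuum model of toluene at B3LYP-D3(BJ)/def2-SVP, in electronic energy, moves the barrier, counted from the reactant at its lowest located minimum, by 0.6 kcal/mol, which counts as about the same. And finally, going from the gas phase to the SMD (solvation model based on density) continuum model of toluene at B3LYP-D3(BJ)/def2-SVP, in electronic energy, raises the barrier, counted from the reactant at its lowest located minimum, by 1.3 kcal/mol.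

I turn to where the step leads. The path has a 20.1 kcal/mol reaction energy in electronic energy between the minima at the two ends of the path at ωB97M-V/def2-TZVP//B3LYP-D3(BJ)/def2-SVP in the gas phase. I note an 18.3 kcal/mol reaction energy in electronic energy between the minima at the two ends of the path at B3LYP-D3(BJ)/def2-SVP in the gas phase. I get a 22.1 kcal/mol reaction energy in electronic energy between the separate, relaxed molecules of the two sides at ωB97M-V/def2-TZVP//B3LYP-D3(BJ)/def2-SVP in the gas phase. The blind forecast of 22.0 kcal/mol for the reaction energy in electronic energy between the separate, relaxed molecules of the two sides at ωB97M-V/def2-TZVP//B3LYP-D3(BJ)/def2-SVP in the gas phase came out 0.1 kcal/mol too low, which counts as a hit.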